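Exam question: in the step `Cc1c([c:8]c2C=Cc3c(O)cccc3Oc2c1OC)OC[CH:1]=[CH2:4]>>Cc1c2[c:8]([CH2:4][CH:1]CO2)c2c(c1OC)Oc1c(c(O)ccc1)C=C2`, how far apart do C4 and C8 stand at the transition state, and how high does the barrier lie?

The change drawn is a closure of a six-membered ring by an aryl radical at an allyl group.

Answer: read the two sides of the drawing. In the reactant, C8 is a ring carbon that carries the radical centre and bears no hydrogen. The ring carbon next to it carries the allyl group through an oxygen atom and a methylene group; C1 is the inner alkene carbon of that group and C4 the terminal one. The same ring also carries a methyl group and a methoxy group, neither on a carbon bonded to C8. One new bond forms, C4-C8. C4-C1 becomes a single bond, and in the product the radical centre is C1.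

What separates C8 from C4 at the transition state, and how long is C4-C1 there? The transition state has C4-C8 measuring 2.33 Å at the saddle and a C4-C1 distance of 1.34 Å in the transition structure. The reactant, for comparison, has C4-C1 at 1.32 Å at the path's reactant end. In the product the new bond shows C4-C8 measuring 1.51 Å in the path's last minimum, next to a C4-C1 distance of 1.48 Å in the path's last minimum.

A word on the energies: barriers count from the path's first minimum, as gas-phase electronic energy. Both geometries and energies were taken from OrbMol v2, a neural network potential.

How high is the barrier? The computation returns a 7.2 kcal/mol barrier for this closure. And where does the step finish? Its balance in the calculation is a reaction energy that comes to -39.0 kcal/mol from one end of the path to the other. One initial conformer stands behind the barrier. The potential was trained to match ωB97M-V/def2-TZVPD.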